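Question: how far does the barrier of the step below differ from one level of theory to another when the optimised structures are kept? Answer: the step as drawn is `Cl/[CH:4]=[CH:9]\[CH:2]=[CH2:8].FC(F)C[CH:5]=[O:3]>>FC(F)C[C@@H:5]1[CH2:8][CH:2]=[CH:9][C@H:4](Cl)[O:3]1`.

On one side stands a chain of four carbons. C4 bears the chlorine and a hydrogen and is doubly bonded to C9; C9 is singly bonded to C2; C2 is doubly bonded to C8, a methylene end. On the other side stands an aldehyde: C5 is doubly bonded to O3, bears a hydrogen and is joined to a methylene group that carries a difluoromethyl group.

Two bonds form: C8-C5 and C4-O3. C8-C2, C9-C4 and C5-O3 each drop to a single bond, and C2-C9 rises to a double bond. The product is a six-membered ring of O3, C4, C9, C2, C8 and C5; the chlorine stays on C4 and the difluorinated chain stays on C5, the two ring carbons bonded to O3.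

The step drawn here, read from left to right, is a hetero-Diels-Alder reaction of a diene with a heterodienophile.

At the saddle point the reacting atoms form a ring of six atoms, and its shape is exo. The saddle point and the minima on both sides were optimised at B3LYP-D3(BJ)/def2-SVP, and every other level is a single point on those structures.

Three things stay open. Which way does each other level shift the barrier, and by how much? How high is the barrier at each level? What is the reaction energy at each? Here the level is B3LYP-D3(BJ)/def2-SVP in the gas phase, energies are told in electronic energy and a barrier is measured from the separated molecules, save where something else is named.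

The other levels are taken in the order of their basis sets. At the start of this series, set against B3LYP-D3(BJ)/def2-SVP, M06-2X/6-31G(d)//B3LYP-D3(BJ)/def2-SVP raises the barrier, counted from the separated molecules, by 3.0 kcal/mol; both barriers are in electronic energy in the gas phase. Next in the series, set against B3LYP-D3(BJ)/def2-SVP, M06-2X/6-311+G(d,p)//B3LYP-D3(BJ)/def2-SVP raises the barrier, counted from the separated molecules, by 4.9 kcal/mol; both barriers are in electronic energy in the gas phase. Closing the series, set against B3LYP-D3(BJ)/def2-SVP, M06-2X/def2-TZVP//B3LYP-D3(BJ)/def2-SVP raises the barrier, counted from the separated molecules, by 7.0 kcal/mol; both barriers are in electronic energy in the gas phase.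

Now the barriers themselves, in the same order of levels. The starting point of the comparison is a barrier of 24.2 kcal/mol at B3LYP-D3(BJ)/def2-SVP in the gas phase, in electronic energy, above the separated molecules. The opening single point yields a barrier of 27.2 kcal/mol at M06-2X/6-31G(d)//B3LYP-D3(BJ)/def2-SVP in the gas phase, in electronic energy, above the separated molecules. The second single point stands at a barrier of 29.1 kcal/mol at M06-2X/6-311+G(d,p)//B3LYP-D3(BJ)/def2-SVP in the gas phase, in electronic energy, above the separated molecules. The third gives a barrier of 31.2 kcal/mol at M06-2X/def2-TZVP//B3LYP-D3(BJ)/def2-SVP in the gas phase, in electronic energy, above the separated molecules.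

How much energy separates the two sides of the step at these levels? The series begins with a -30.1 kcal/mol reaction energy at B3LYP-D3(BJ)/def2-SVP in the gas phase, in electronic energy, between the separate, relaxed molecules of the two sides. Beside it stands a -34.9 kcal/mol reaction energy at M06-2X/6-31G(d)//B3LYP-D3(BJ)/def2-SVP in the gas phase, in electronic energy, between the separate, relaxed molecules of the two sides. The next entry is a -30.9 kcal/mol reaction energy at M06-2X/6-311+G(d,p)//B3LYP-D3(BJ)/def2-SVP in the gas phase, in electronic energy, between the separate, relaxed molecules of the two sides. The series closes with a -28.3 kcal/mol reaction energy at M06-2X/def2-TZVP//B3LYP-D3(BJ)/def2-SVP in the gas phase, in electronic energy, between the separate, relaxed molecules of the two sides.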